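`CS[C:7](=[S:4])[O:2][c:9]1ccccc1-c1ccc(Br)cc1>>CS[C:7]([S:4][c:9]1ccccc1-c1ccc(Br)cc1)=[O:2]`

`CS[C:7](=[S:4])[O:2][c:9]1ccccc1C(=O)C(F)(F)F>>CS[C:7]([S:4][c:9]1ccccc1C(=O)C(F)(F)F)=[O:2]`

The two reactions drawn here belong to one class: read from left to right, each is a 1,3 shift of an aryl group from oxygen to sulfur in O-aryl thiono compounds.

The single change between the two structures is the group on the ring carbon next to C9: a 4-bromophenyl group in the 4-bromophenyl member and a trifluoroacetyl group in the trifluoroacetyl member. This group therefore stands next to a reacting atom, and none of its own atoms belongs to a bond that forms or breaks. The rest of each reactant is drawn alike. A benzene ring carries O2 on C9, and O2 links that ring to C7. C7 has a double bond to S4 and also bears a methylsulfanyl group. In the 4-bromophenyl member, the varied group is a second benzene ring, joined by a carbon-carbon bond and carrying bromine at the position opposite that link. In the trifluoroacetyl member, the varied group is a carbonyl group whose carbon is bonded to the ring and to a trifluoromethyl group. In both reactions, C9-S4 forms and C9-O2 breaks. O2-C7 rises to a double bond, and C7-S4 drops to a single bond. Each product has C7 as a carbonyl carbon bonded to O2, to the methylsulfanyl group and to S4, while S4 is now bonded to C9 of the substituted ring.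

Both kinds of energy rest on the geometries computed at B3LYP-D3(BJ)/def2-SVP, and the harmonic frequencies are computed there too; at 1.0 kcal/mol or less a gap counts as too close to call; the level and the medium stay the same throughout: B3LYP-D3(BJ)/def2-SVP, in the gas phase; the two barriers have the same kind of zero: the reactant at its lowest located minimum; a free energy here means 298.15 K and an ideal gas at 1 atm for every molecule.

In electronic energy the barrier is 40.8 kcal/mol for the 4-bromophenyl member and 36.7 kcal/mol for the trifluoroacetyl member: the two lie 4.1 kcal/mol apart, and the trifluoroacetyl member has the lower barrier.

In free energy one finds a barrier of 39.4 kcal/mol for the 4-bromophenyl member and of 35.4 kcal/mol for the trifluoroacetyl member: the trifluoroacetyl member has the lower barrier, by 4.0 kcal/mol.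

Between electronic energy and free energy the two barriers move by -1.4 kcal/mol (the 4-bromophenyl member) and -1.3 kcal/mol (the trifluoroacetyl member); with its sign, as the trifluoroacetyl member's barrier less the 4-bromophenyl member's, the gap reads -4.1 kcal/mol and then -4.0 kcal/mol: a move of 0.1 kcal/mol.

Taking the counted pairs of the class together, 160 pairs of 145 reactions, a single barrier moves by a median of 1.4 kcal/mol, the gap of a pair by a median of 0.3 kcal/mol, signs left aside; eight of ten gaps stay within 0.5 kcal/mol; where the gap is called in electronic energy, in 41 pairs, the order holds in free energy in 29, turns in none and is too close to call in 12; this pair is among those counted.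

As for a further pair of this class, the gap in free energy is usually found within 0.5 kcal/mol of the gap in electronic energy; the barriers themselves move at least twice as far: 1.4 kcal/mol in the median against 0.3 kcal/mol; these numbers are on the change of the kind of energy alone, not on how true the harmonic treatment is.

Here the gap moves by 0.1 kcal/mol, which is within the allowance of 0.5 kcal/mol; the pair's order holds: the trifluoroacetyl member has the lower barrier in electronic energy and in free energy.

How often such an estimate holds was counted on some computed cases of the class; for further cases it may hold less often.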